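`C[C@@H:8]1[CH:1]=[C:4](C2CC2)[CH2:9][S:7]1(=O)=O`

C8-S7 and C9-S7 have to break, and C8-C1 and C4-C9 have to become double bonds, in `C[C@@H:8]1[CH:1]=[C:4](C2CC2)[CH2:9][S:7]1(=O)=O>>C/[CH:8]=[CH:1]/[C:4](C1CC1)=[CH2:9].O=[S:7]=O`. The step drawn here, read from left to right, is a cheletropic loss of sulfur dioxide from a 3-sulfolene to a diene.

Start with the reactant, `C[C@@H:8]1[CH:1]=[C:4](C2CC2)[CH2:9][S:7]1(=O)=O`. It is a five-membered ring, and reading around it goes from C8 to C1, from C1 to C4, from C4 to C9, from C9 to S7 and from S7 back to C8. S7 is the one ring atom that is not carbon, and it carries two oxygens, each drawn with a double bond. C1 and C4 share the one double bond of the ring. No formal charge is drawn on any atom.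

Now the groups on those atoms. C8 bears a methyl group and one hydrogen, and it is a stereocentre as drawn. C1 bears one hydrogen. C4 bears a cyclopropyl group, a three-membered ring of its own. C9 is a methylene carbon with two hydrogens. So the two carbons held to sulfur differ: C8 carries the methyl group, and C9 carries hydrogen only.

Then follow the bonds. C8-S7 breaks and C9-S7 breaks, and S7 leaves with its two oxygens as sulfur dioxide, `O=[S:7]=O`. C8-C1 rises to a double bond. C4-C9 rises to a double bond. C1-C4 drops to a single bond. The four carbons C8, C1, C4 and C9 stay joined in one chain and make up the diene `[CH2:9]=[C:4](/[CH:1]=[CH:8]/C)C1CC1`. The methyl group stays on C8 and the cyclopropyl group stays on C4, and the bonds of the cyclopropyl ring stay as they are. The double bond between C8 and C1 is drawn trans, and C8 is a stereocentre in the reactant alone. C9 ends as the methylene end of the diene. One molecule goes in and two come out. The two bonds to watch along the path are C8-S7 and C9-S7.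

At B3LYP-D3(BJ)/def2-SVP in the gas phase: electronic energies, counted from the minimum at the reactant end of the path; a bond's progress is the share made of its change in Wiberg bond order between the path's two ends. 18.3 kcal/mol is the barrier, +2.3 kcal/mol the reaction energy. The saddle point in numbers: C8-S7 2.48 Å (bond order 0.27) and C9-S7 2.13 Å (bond order 0.46). On the mean the two breaking bonds have come 53% of their way at the saddle point; the 408 steps of its class computed alike show a median of 54%, eight of ten between 50% and 58%: this step lies inside that span. Halved at the median of their reaction energies, +1.1 kcal/mol, these steps show a median of 54% at the saddle points of the half with the lower reaction energies and of 55% in the other half: in this class the two halves do not part clearly; this step is of the half with the higher reaction energies. Its class beside two others computed alike, in the order of their median reaction energies; each gives that median and the median of how far the bonds have come at the saddle points: 274 steps of the kind a retro-Diels-Alder loss of dinitrogen from a 3,6-dihydropyridazine to a diene: -31.5 kcal/mol, 38%; 342 steps of the kind a [2+2] cycloaddition of a ketene with a carbonyl compound to a beta-lactone: -30.7 kcal/mol, 34%; this step's own class, 408 steps: +1.1 kcal/mol, 54%. With the geometries unchanged, a better level, ωB97M-V/def2-TZVP, gives this step a barrier of 32.8 kcal/mol and a reaction energy of +14.9 kcal/mol. At ωB97M-V/def2-TZVP the median reaction energy for this step's class would be about +14 kcal/mol in place of +1.1 kcal/mol.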